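In `C[C:9]1=[C:4](C2CCCC2)[CH2:1][CH:10]=[CH:2][CH2:6]1>>C[c:9]1[c:4](C2CCCC2)[cH:1][cH:10][cH:2][cH:6]1.[H][H]`, the bonds that have to be made and broken are these: H1-H6 forms, H1-C1 breaks and C6-H6 breaks. As drawn, from left to right, this step is a loss of dihydrogen from a cyclohexa-1,4-diene to an arene. The reactant `C[C:9]1=[C:4](C2CCCC2)[CH2:1][CH:10]=[CH:2][CH2:6]1` is a six-membered carbon ring with a methyl group and a cyclopentyl group as its substituents. The methyl group stands on C9 and the cyclopentyl group on C4, and C4-C9 is drawn as a ring double bond. C2-C10 is the other ring double bond, and C2 and C10 each carry one hydrogen. C1 and C6 are the two methylene carbons of the ring, each bearing two hydrogens and no other substituent, and they stand opposite each other in the ring. H1 is one of the pair on C1, and H6 is one of the pair on C6. Two molecules stand on the right. The arene `C[c:9]1[cH:6][cH:2][cH:10][cH:1][c:4]1C1CCCC1` carries the methyl and cyclopentyl groups on the neighbouring ring carbons C9 and C4, and C1 and C6 are ring carbons with one hydrogen each. The other product, `[H][H]`, is dihydrogen, made of H1 and H6. C1-C4, C1-C10, C9-C6 and C6-C2 gain double-bond character in the arene ring, and C4-C9 and C2-C10 are arene ring bonds there. Both levels are run on one set of geometries, from B3LYP-D3(BJ)/def2-SVP; all energies are electronic energies in the gas phase; by reaction energy is meant the difference between the separate, relaxed molecules of the two sides. For this step the calculation gives a reaction energy of -2.0 kcal/mol at B3LYP-D3(BJ)/def2-SVP and of 0.5 kcal/mol at ωB97M-V/def2-TZVP; the shift is +2.5 kcal/mol; the reaction energy's sign turns between the two levels. Over 117 counted steps of this class, the shift has its median at +2.7 kcal/mol; +2.3 kcal/mol to +3.5 kcal/mol holds eight of ten; this step is among those counted and lies inside that span. Given a further step of the class, add 2.7 kcal/mol to the value at B3LYP-D3(BJ)/def2-SVP, and the result estimates its reaction energy at ωB97M-V/def2-TZVP, with a margin of 0.8 kcal/mol, as far as that span reaches from the median; what the margin covers is the shift's spread among the counted steps, not the error of either level. Applied to this step, the rule turns -2.0 kcal/mol into 0.7 kcal/mol (plus 2.7 kcal/mol); the value computed at ωB97M-V/def2-TZVP is 0.5 kcal/mol; the difference, 0.2 kcal/mol, is inside the margin.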